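A: How high is the barrier for this nickel step?

B: Take the drawing first. `[Ni:3](<-[P:6](C(C)(C)C)(C(C)(C)C)C)([Cl:4])[CH2:5][CH2:1]c1ccc(Cl)c2c1NC([C@]2(CC(=O)c1ccc(C)cc1)O)=O>>[NiH:3]<-1(<-[CH:1](c2ccc(c3c2NC([C@]3(CC(=O)c2ccc(cc2)C)O)=O)Cl)=[CH2:5]1)(<-[P:6](C(C)(C)C)(C(C)(C)C)C)[Cl:4]`. Coordinates and energies come from a neural network potential, OrbMol v2.

A: What sits on the metal?

B: In the starting complex Ni3 carries di-tert-butylmethylphosphine and chloride. Ni3 also carries C5, and C5-C1 leads to a carbon with H1 and a chlorinated benzene ring fused to a lactam. That lactam bears a hydroxyl and a side chain ending in a methylphenyl ketone.

A: And the step itself?

B: The drawing shows a beta-hydride elimination at nickel. As drawn, Ni3-H1 forms, and C1-H1 breaks; C1 joins Ni3 as part of the bound alkene. At the start H1 and C1 are held by Ni3 in an agostic contact that is not drawn. On Ni3, C5 lies opposite P6 at the start and the former H1 opposite Cl4 at the end, and no rearranged form was computed. This is one step of the cycle, from a complex treated as formed.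

A: What did the forecast say?

B: The forecaster was given the drawing, the kind of step, the method and a note on the starting form, and no number. The forecaster read the start as an agostic nickel alkyl, with Ni3 and H1 already close, and judged that little reorganisation remained beyond H1 sliding from C1 onto the metal while C1 and C5 tightened into a bound alkene. It took the tert-butyl groups of the phosphine to keep the metal low-coordinate and the agostic pocket intact. With the phosphine opposite C5, it reasoned, the two strong donors competed and weakened Ni3-C5 a little, while chloride, a weak donor, left the incoming hydride free of competition across the metal. In its view the aryl group on C1 helped, as the growing alkene came into conjugation with the ring and the benzylic C1-H1 bond was weak, though crowding at C1 took back some of that gain. It thought the ketone, hydroxyl and lactam groups mattered little. It settled on a small barrier and a saddle point with Ni3-H1 almost fully formed, a little longer than the final hydride bond and clearly shorter than the agostic contact.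

A: What did the calculation find at the atoms?

B: C1-H1 is 1.24 Å before the step. Before the step Ni3-C1 comes to 2.12 Å, and the angle C1-H1-Ni3 is 95° before the step. Ni3-H1 is 1.61 Å before the step, 1.44 Å at the saddle and 1.44 Å after the step. On Ni3-H1 in the transition structure the forecaster offered 1.50 Å, which is 0.06 Å too long. Before the step Ni3-C5 is 1.89 Å, at the saddle point 2.00 Å. C5-C1 stands at 1.39 Å in the transition structure, against 1.47 Å before the step and 1.36 Å after the step. Ni3-P6 goes from 2.28 Å before the step to 2.21 Å in the transition structure and to 2.15 Å after the step. At the saddle point Ni3-Cl4 measures 2.22 Å; it is 2.17 Å before the step and 2.24 Å after the step. The saddle-point length of C1-H1 is left out, as the method fixes it less well.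

A: So how high is it?

B: OrbMol v2 was fitted to ωB97M-V/def2-TZVPD, and a small network trained at this level on like steps corrected the electronic energies. The complex was taken as a singlet throughout. Gas-phase electronic energy is meant, measured from the first minimum. This step has a 2.3 kcal/mol barrier. The path started from one initial conformer. The end lies at 0.8 kcal/mol against the start, which counts as level. On the barrier the forecaster said 5.0 kcal/mol, which is 2.7 kcal/mol too high.

A: What limits the reading?

B: One barrier of the step, forward or back, is near the error of the method. Zero-point energy is not part of the electronic energies, and a hydrogen moves in this step.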